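Reading this as someone who makes triazoles, I start with what sits on the atoms that will react. The azide is `C=C[N:1]=[N+:6]=[N-:4]`. Its vinyl group stands on N1, N6 is the middle nitrogen with the formal positive charge, and N4 is the bare end nitrogen with the formal negative charge. The alkyne is `Fc1ccccc1[C:7]#[CH:9]`. C7 carries the aromatic ring, with the fluorine on the ring position next to that attachment, and C9 carries a hydrogen. Each of the two reactants therefore has one end that bears a group and one end that is open.

Both ends of the azide have to bond to both ends of the alkyne, and a five-membered ring of three nitrogens and two carbons closes. Which way round does the alkyne lie across the azide? Laid one way, it gives `C=C[N:1]=[N+:6]=[N-:4].Fc1ccccc1[C:7]#[CH:9]>>C=C[n:1]1[n:6][n:4][cH:9][c:7]1-c1ccccc1F`. Here N1-C7 and N4-C9 form, and the path goes by the name substituted carbon at substituted nitrogen. Its product, `C=Cn1nncc1-c1ccccc1F`, has the vinyl group and the aromatic ring on neighbouring ring atoms. Laid the other way, it gives `C=C[N:1]=[N+:6]=[N-:4].Fc1ccccc1[C:7]#[CH:9]>>C=C[n:1]1[n:6][n:4][c:7](-c2ccccc2F)[cH:9]1`. Here N1-C9 and N4-C7 form, and the path goes by the name substituted carbon at terminal nitrogen. Its product, `C=C[n:1]1[cH:9][c:7](-c2ccccc2F)[n:4][n:6]1`, has C9 and its hydrogen between the two groups.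

The forecaster reasoned that the vinyl group would leave the azide somewhat electron-poor, and mistook N1 for the electrophilic end, which in an azide is the terminal nitrogen, here N4. It reasoned that C9 would carry the larger frontier coefficient of the alkyne. The forecaster thought that the alkyne would donate into the azide and, on that mistaken view of N1, that this would pair C9 with N1 and C7 with N4. The forecaster argued that the ring on C7 and the vinyl group on N1 would get in each other's way at a forming N1-C7 bond, and that the ortho fluorine would add to this. The forecaster expected that the substituted carbon at terminal nitrogen path would have the lower barrier, and it guessed a figure for the gap.

The level is ωB97M-V/def2-TZVP//B3LYP-D3(BJ)/def2-SVP in the gas phase, the energies are given in electronic energy and a barrier is counted from the separated molecules, unless something else is named. The blind forecast that the substituted carbon at terminal nitrogen path would have the lower barrier does not hold: the barrier in electronic energy above the separated molecules at ωB97M-V/def2-TZVP//B3LYP-D3(BJ)/def2-SVP in the gas phase on the substituted carbon at substituted nitrogen path, 20.0 kcal/mol, is lower than that on the substituted carbon at terminal nitrogen path, 21.5 kcal/mol. On the size of the gap, the blind forecast of 1.3 kcal/mol for the gap by which the substituted carbon at terminal nitrogen path would lie below the other, both barriers taken in electronic energy above the separated molecules at ωB97M-V/def2-TZVP//B3LYP-D3(BJ)/def2-SVP in the gas phase, came out 2.8 kcal/mol too large.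

What do the new bonds look like at each saddle point? By bond order is meant the Wiberg bond order in the IAO basis, by charge the IAO charge, at B3LYP-D3(BJ)/def2-SVP. Taking the pair with the ring carbon on the vinyl nitrogen, N1-C7 has made 19% of its change in bond order at the transition state of the substituted carbon at substituted nitrogen path, and N4-C9 has made 25% of its change in bond order. Turning to the opposite pairing, N1-C9 has made 25% of its change in bond order at the transition state of the substituted carbon at terminal nitrogen path, and N4-C7 has made 21% of its change in bond order. For this pair the calculation adds that N1-C9 and N4-C7 are about equally far along at the transition state of the substituted carbon at terminal nitrogen path. As to where the saddle points stand along the paths, the transition state is early in both paths.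

Now the two paths side by side. The substituted carbon at substituted nitrogen path is favoured over the substituted carbon at terminal nitrogen path, of the paths computed, and the barrier in electronic energy above the separated molecules at ωB97M-V/def2-TZVP//B3LYP-D3(BJ)/def2-SVP in the gas phase of the substituted carbon at terminal nitrogen path lies 1.5 kcal/mol above that of the substituted carbon at substituted nitrogen path.

What do the reacting atoms carry at these two structures? Going atom by atom is the plain way to look. C7, the carbon with the ring, carries a charge of 0.00 e on C7 at the transition state of the substituted carbon at substituted nitrogen path and, on the other path, a charge of -0.04 e on C7 at the transition state of the substituted carbon at terminal nitrogen path. C9, the carbon with the hydrogen, carries a charge of -0.20 e on C9 at the transition state of the substituted carbon at substituted nitrogen path and, on the other path, a charge of -0.17 e on C9 at the transition state of the substituted carbon at terminal nitrogen path. The vinyl nitrogen N1 carries a charge of -0.18 e on N1 at the transition state of the substituted carbon at substituted nitrogen path and, on the other path, a charge of -0.16 e on N1 at the transition state of the substituted carbon at terminal nitrogen path. At the open end of the azide, the charge on N4 at the transition state of the substituted carbon at substituted nitrogen path, -0.14 e, and that at the transition state of the substituted carbon at terminal nitrogen path, -0.13 e, are about the same.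

A chemist also wants to know what the two finished rings come to. For the two products, the reaction energy in electronic energy between the separate, relaxed molecules of the two sides at ωB97M-V/def2-TZVP//B3LYP-D3(BJ)/def2-SVP in the gas phase on the substituted carbon at substituted nitrogen path, -71.3 kcal/mol, is higher than that on the substituted carbon at terminal nitrogen path, -75.0 kcal/mol.

The method behind the geometries supplies its own pair of barriers, and they can be set beside those above: the barrier in electronic energy above the separated molecules at B3LYP-D3(BJ)/def2-SVP in the gas phase on the substituted carbon at terminal nitrogen path, 15.5 kcal/mol, is higher than that on the substituted carbon at substituted nitrogen path, 13.3 kcal/mol.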